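Every bond stays in place, and the start and the end are drawn alike. I have two drawings: `c1[c:5]([c:11]([cH:1]cc1)-[c:2]1[c:8]([O:7]C)cc(c[cH:9]1)C(N1[C@H]2C[C@@](C)(C1)CC(C)(C2)C)=O)-[c:6]1[cH:4]cccc1`, molecule A, and `C[O:15][c:21]1cc(OC)c[cH:13][c:18]1-[c:17]1[n:12]([CH:22]2[CH2:19]CCCC2)cn[cH:23]1`, molecule B. The moving part of molecule A is C2-C11, and that of molecule B is C17-C18. The step, each time, is the passage of two joined aromatic rings through a common plane. My numbers need a source. A neural network potential named OrbMol v2 gave geometries and energies. Now I compare the drawings. Each has a benzene ring with a methoxy group on one side of the moving bond. Each partner ring carries a substituent beside that bond. The partner rings differ: a six-membered benzene ring in molecule A, a five-membered imidazole ring in molecule B.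

I start with molecule A. Next to the axis of molecule A, C5 bears an aryl ring, C1 bears a hydrogen, C8 bears a methoxy group and C9 bears a hydrogen. The ring on C5 is a phenyl ring, joined by its atom C6. What meets what during the turn? In the flat form of molecule A C8 lines up with C1, and C9 with C5. How far do the rings travel? The twist of one ring against the other of molecule A is about 65° before the turn, 1° in the transition structure and about 65° after the turn. The torsion angle C8-C2-C11-C5 of molecule A measures 179° at the saddle. I map the labels next: O7 is the methoxy oxygen on C8, H1 sits on C1, and H9 sits on C9. On the edge where C8 of molecule A faces C1, the closest contact at the saddle point is O7···H1 at 1.93 Å. At the saddle point, where C9 of molecule A meets C5, H9···C6 is down to 2.10 Å. I check the moving bond itself. C2-C11 of molecule A goes from 1.49 Å before the turn to 1.51 Å in the transition state and to 1.49 Å after the turn. The group joined through C5-C6 of molecule A turns as well.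

Now molecule B. Next to the axis of molecule B, N12 bears a branched alkyl carbon, C23 bears a hydrogen, C21 bears a methoxy group and C13 bears a hydrogen. That alkyl carbon is C22, the attachment atom of a six-membered cyclohexane ring, and C19 is its ring neighbour. At the saddle point N12 of molecule B faces C13 and C23 faces C21. The angle between the two ring planes of molecule B reads 1° at the transition state, against about 60° before the turn and about 60° after the turn. The dihedral angle N12-C17-C18-C21 of molecule B measures 179° at the saddle. Again I map the labels: H22 sits on C22, H13 on C13, H23 on C23, and O15 is the methoxy oxygen on C21. At the saddle point, where N12 of molecule B meets C13, H22···H13 is down to 1.78 Å. On the edge where C23 of molecule B faces C21, the closest contact at the saddle point is H23···O15 at 2.15 Å. The angle C23-C17-C18 of molecule B goes from 130° before the turn to 129° at the saddle point and to 130° after the turn. The group joined through N12-C22 of molecule B turns as well. The dihedral angle C17-N12-C22-C19 of molecule B measures -164° at the transition state.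

I turn to the energies. The zero is the starting minimum, with gas-phase electronic energy. I get a barrier of 14.9 kcal/mol for molecule A. A single starting conformer stands behind each barrier. The end of molecule A lies 1.4 kcal/mol above the start. I also note a return barrier of molecule A of 13.5 kcal/mol. Next I write down an 8.9 kcal/mol barrier for molecule B. The end of molecule B lies at 0.0 kcal/mol against the start, which counts as level. The barrier of molecule A is 6.0 kcal/mol higher than that of molecule B. I compare the whole drawings now. Molecule A carries an amide of a bridged bicyclic amine, and molecule B carries a second methoxy group. These molecules differ in more than the groups next to the axis. Then I think about the route. Each molecule has one located saddle point here, and others may exist. I end with the origin of the numbers. The potential approximates ωB97M-V with def2-TZVPD.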